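What barrier do I quote for `O=[CH:3][CH2:7]O.C/[CH:4]=[N:2]\O>>C[C@@H:4]([N:2](O)[CH:3]=O)[CH2:7]O`, and what margin do I keep on a further step of its class?

At the saddle point the reacting atoms form a ring of four atoms: C3, C7, C4 and N2, in that order round the ring. The steps of one class all share one pattern of changing bonds between the same elements; in this step a carbon-carbon bond forms, a carbon-nitrogen bond forms, a carbon-carbon bond breaks and a carbon-nitrogen double bond becomes a single bond; the members are steps that start from two molecules, taken from a public data set and computed anew. The class takes in which changing bonds share an atom and leaves out all else in a structure; in size the members go up to 10 non-hydrogen atoms.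

Take the two molecules in turn. The first is glycolaldehyde. Its C3 is the aldehyde carbon, with a double bond to oxygen and one hydrogen, and its C7 is a methylene carbon that bears a hydroxyl group. The second is the oxime of acetaldehyde. Its C4 bears a methyl group and one hydrogen and has a double bond to N2, and its N2 bears a hydroxyl group.

The C7-C3 bond breaks, which splits glycolaldehyde between its two carbons. The C7-C4 bond forms, joining the methylene carbon to the former oxime carbon. The C3-N2 bond forms, joining the former aldehyde carbon to nitrogen. The C4-N2 bond drops to a single bond.

The two molecules have become one. In it, N2 bears a formyl group, made of C3 with its oxygen and hydrogen, and C4 bears a hydroxymethyl group, made of C7 with its hydroxyl group. C4 is now a stereocentre, drawn with one configuration.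

The two barriers are taken from the separated molecules; one level serves throughout, B3LYP-D3(BJ)/def2-SVP, for geometries and harmonic frequencies too; free energies are for ideal gases at 1 atm each, 298.15 K; in this class two molecules meet at the saddle point. To reach a free energy of activation the electronic barrier is corrected for zero-point energy, for thermal enthalpy and, through minus the temperature times its change, for entropy. This step's barrier goes from 57.7 kcal/mol in electronic energy to 72.3 kcal/mol in free energy: by +14.6 kcal/mol. Two molecules become one unit at the saddle point, so free motion turns into vibration: the entropy term alone comes to +14.8 kcal/mol. +13.5 kcal/mol is the median correction over 41 of the class's steps, and +12.0 kcal/mol to +14.2 kcal/mol holds four in five of them; the step told here lies over that range. On a further step of the class add 13.5 kcal/mol to the electronic barrier and keep a margin of 1.5 kcal/mol: that held in at least four of five counted steps. This step's own sum, 71.2 kcal/mol, misses the computed 72.3 kcal/mol by 1.1 kcal/mol: inside the margin; the margin is the longer of that range's two sides from the median, so a step beyond the end nearer the median can still lie inside it.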